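Two reactions for these notes: the phenoxy member, `c1ccc(O[C@H:6]([CH2:7][CH:3]=[CH2:9])[CH:8]=[CH2:2])cc1>>c1ccc(O/[CH:6]=[CH:8]/[CH2:2][CH2:9][CH:3]=[CH2:7])cc1`, and the 1,3-dioxolan-2-yl member, `C1COC([C@@H:6]([CH2:7][CH:3]=[CH2:9])[CH:8]=[CH2:2])O1>>C1COC(/[CH:6]=[CH:8]/[CH2:2][CH2:9][CH:3]=[CH2:7])O1`.

The two reactions shown share their class: either one, taken from left to right as drawn, is a Cope rearrangement.

Same in both members: six carbons carry the labels C9, C3, C7, C6, C8 and C2, and they form one open chain on each side of the arrow. On the left-hand side the chain runs C9, C3, C7, C6, C8, C2, with double bonds at its two ends, C9-C3 and C8-C2, and C6 is a stereocentre with one hydrogen. On the right-hand side it runs C7, C3, C9, C2, C8, C6. From left to right, C9-C2 forms as a new bond and C7-C6 breaks. C3-C7 rises to a double bond, and C6-C8 rises to a double bond, drawn trans. C9-C3 drops to a single bond, and C8-C2 drops to a single bond.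

The one thing changed between the members is the group on C6, itself an atom whose bonds change, and the group stays on it on both sides of the arrow. In the phenoxy member that group is a benzene ring joined to C6 through oxygen. In the 1,3-dioxolan-2-yl member it is a five-membered ring of three carbons and two oxygens, joined to C6 through the carbon lying between the oxygens.

One definition serves both members: right-hand side less left-hand side, taken between the reactant and the product, each at its lowest located minimum; what is compared throughout is the reaction energy at B3LYP-D3(BJ)/def2-SVP in the gas phase; a difference of 1.0 kcal/mol or less is too close to call; above that, the lower reaction energy is the more negative or less positive one; the structures of reactants and products were optimised once, at B3LYP-D3(BJ)/def2-SVP, and their harmonic frequencies come from that level too; the conditions behind a free energy are an ideal gas at 1 atm for each molecule, and 298.15 K.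

In electronic energy, -2.4 kcal/mol is computed as the reaction energy of the phenoxy member, 0.2 kcal/mol as that of the 1,3-dioxolan-2-yl member, so that the phenoxy member lies 2.6 kcal/mol lower.

In free energy the phenoxy member shows a reaction energy of -2.7 kcal/mol, the 1,3-dioxolan-2-yl member one of -0.8 kcal/mol, so that the phenoxy member lies 1.9 kcal/mol lower.

The difference, the 1,3-dioxolan-2-yl member's reaction energy less the phenoxy member's, is itself a reaction energy: that of a formal exchange, the 1,3-dioxolan-2-yl member's reaction run forwards and the phenoxy member's run backwards.

As the kind of energy changes, the phenoxy member's reaction energy shifts by -0.3 kcal/mol, the 1,3-dioxolan-2-yl member's by -1.0 kcal/mol; the difference reads +2.6 kcal/mol in electronic energy and +1.9 kcal/mol in free energy and so changes by 0.7 kcal/mol.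

For this class the count runs over 218 pairs, which draw on 172 reactions: the median shift of a reaction energy is 0.6 kcal/mol in size, the median change of a difference 0.7 kcal/mol; eight in ten differences change by 1.1 kcal/mol or less; 157 pairs can be ranked in electronic energy, and in free energy the ranking is unchanged in 135, reversed in none and lost, as too close, in 22; this pair is part of that count.

Given a further pair from this class, take the difference in free energy to be its value in electronic energy: within 1.1 kcal/mol of that value eight times out of ten; in 135 of the 157 ranked pairs the lower member stays the same; in this class one reaction energy alone shifts no more than a difference changes: 0.6 kcal/mol against 0.7 kcal/mol in the median; what is measured is the change of the kind of energy, not the error of the harmonic treatment.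

This pair: a change of 0.7 kcal/mol in the difference, within the 1.1 kcal/mol that covers eight pairs in ten; the ranking is the same both times: the phenoxy member lies lower in electronic energy and in free energy.

How often such an estimate holds was counted on some computed cases of the class; for further cases it may hold less often.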